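The bonds at issue in `CC(C)(C)/[CH:1]=[CH:4]/[CH+][C:5](Cl)=[CH2:2]>>CC(C)(C)[C@H:1]1[CH2:2][C+:5](Cl)C=[CH:4]1` are these: C2-C1 forms, and none breaks. C2-C5 drops to a single bond, C4-C1 drops to a single bond, and the bond between C4 and its unlabelled neighbouring carbon rises to a double bond. The tert-butyl group stands on C1, the chlorine stands on C5, and C2 is a methylene end of the chain. The reactant carries its formal positive charge on the carbon between C4 and C5; the product carries it on C5. The product as drawn holds a five-membered ring. As drawn, from left to right, this step is a 4 pi electrocyclic ring closure of a pentadienyl cation.

One saddle point links these two ends, yet the barrier of this closure can be quoted as several numbers, all of them correct. How high is it? From which starting point is it counted? How far does it move when the same geometries are taken to other levels?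

For all that comes next, the level is ωB97M-V/def2-TZVP//B3LYP-D3(BJ)/def2-SVP in the gas phase and the energies are given in electronic energy, unless something else is named; a barrier is counted from the reactant at its lowest located minimum. On this count, the closure faces a barrier in electronic energy above the reactant at its lowest located minimum at ωB97M-V/def2-TZVP//B3LYP-D3(BJ)/def2-SVP in the gas phase that comes to 10.5 kcal/mol.

The count can also begin elsewhere, with the same saddle point at the top. From that other starting point, the calculation finds a barrier in electronic energy above the minimum at the reactant end of the path at ωB97M-V/def2-TZVP//B3LYP-D3(BJ)/def2-SVP in the gas phase that comes to 2.9 kcal/mol.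

The level of theory is the next thing to vary, and here with the saddle point and the minima on both sides kept as optimised at B3LYP-D3(BJ)/def2-SVP, the barrier in electronic energy above the reactant at its lowest located minimum in the gas phase comes to 12.6 kcal/mol at B3LYP-D3(BJ)/def2-SVP, 11.7 kcal/mol at M06-2X/6-311+G(d,p), 11.9 kcal/mol at M06-2X/def2-TZVP, 10.6 kcal/mol at PBE0-D3(BJ)/def2-TZVP and 10.5 kcal/mol at ωB97M-V/def2-TZVP. Each value can then be set against the one from the level of the geometry. In one comparison, in electronic energy in the gas phase, the change from B3LYP-D3(BJ)/def2-SVP to M06-2X/6-311+G(d,p)//B3LYP-D3(BJ)/def2-SVP moves the barrier, counted from the reactant at its lowest located minimum, by 0.9 kcal/mol, which counts as about the same. In a second, in electronic energy in the gas phase, the change from B3LYP-D3(BJ)/def2-SVP to M06-2X/def2-TZVP//B3LYP-D3(BJ)/def2-SVP moves the barrier, counted from the reactant at its lowest located minimum, by 0.7 kcal/mol, which counts as about the same. In a third, in electronic energy in the gas phase, the change from B3LYP-D3(BJ)/def2-SVP to PBE0-D3(BJ)/def2-TZVP//B3LYP-D3(BJ)/def2-SVP lowers the barrier, counted from the reactant at its lowest located minimum, by 2.0 kcal/mol.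

Where does the closure lead? The path ends in a reaction energy of -24.1 kcal/mol in electronic energy between the minima at the two ends of the path at B3LYP-D3(BJ)/def2-SVP in the gas phase. The step shows a reaction energy of -27.9 kcal/mol in electronic energy between the minima at the two ends of the path at ωB97M-V/def2-TZVP//B3LYP-D3(BJ)/def2-SVP in the gas phase.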